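`c1cc([C:2](=[O:6])[CH2:3][SiH3:5])ccn1`

The ketone carbon C2 carries O6 and a pyridine ring, joined at the ring carbon across from the nitrogen. Next to C2 stands C3, a methylene carbon that holds Si5, a silyl group with three hydrogens. Si5 is three bonds away from O6. The step as drawn is `c1cc([C:2](=[O:6])[CH2:3][SiH3:5])ccn1>>c1cc([C:2]([O:6][SiH3:5])=[CH2:3])ccn1`. As drawn, from left to right, this step is a 1,3-shift of a silyl group from carbon to oxygen. Si5-O6 forms and Si5-C3 breaks, C3-C2 rises to a double bond, and C2-O6 drops to a single bond.

The forecaster pictured silicon bound to C3 and O6 at once in a single concerted move. It reasoned that the oxygen lone pair would attack silicon while the Si5-C3 bond loosened. The forecaster judged that three hydrogens on silicon would keep the transition state compact. The pyridine ring was thought to make O6 a weaker nucleophile toward silicon and to raise the barrier slightly. The forecaster expected a real cost from loosening a strong carbon-silicon bond before the new bond is made. The forecaster reasoned that a much stronger silicon-oxygen bond would replace the carbon-silicon bond. Ring conjugation in the product was thought to roughly offset the conjugation lost from the ketone. It concluded that the step would run clearly downhill.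

The barrier is the first thing to pin down. Unless something else is named, an energy here is an electronic energy at ωB97M-V/def2-TZVP on geometries from B3LYP-D3(BJ)/def2-SVP in the gas phase and a barrier is counted from the reactant at its lowest located minimum. The calculation gives a 27.7 kcal/mol barrier at ωB97M-V/def2-TZVP//B3LYP-D3(BJ)/def2-SVP in the gas phase, in electronic energy, above the reactant at its lowest located minimum. The blind forecast of 31.0 kcal/mol for the barrier in electronic energy above the reactant at its lowest located minimum at ωB97M-V/def2-TZVP//B3LYP-D3(BJ)/def2-SVP in the gas phase turned out 3.3 kcal/mol too high.

That figure is a bare electronic energy, and other kinds of energy come next. First comes a 27.0 kcal/mol barrier at ωB97M-V/def2-TZVP//B3LYP-D3(BJ)/def2-SVP in the gas phase, in electronic energy with zero-point energy, above the reactant at its lowest located minimum. The enthalpy of activation is the heat content of the saddle point minus that of the reactant, with vibrational and thermal terms included alongside the electronic energy. For the enthalpy, the entry is a 26.5 kcal/mol barrier at ωB97M-V/def2-TZVP//B3LYP-D3(BJ)/def2-SVP in the gas phase, in enthalpy, above the reactant at its lowest located minimum. Free energy gives a 28.0 kcal/mol barrier at ωB97M-V/def2-TZVP//B3LYP-D3(BJ)/def2-SVP in the gas phase, in free energy (harmonic, 1 atm), above the reactant at its lowest located minimum. Treating the low modes apart and switching the standard state brings a 27.6 kcal/mol barrier at ωB97M-V/def2-TZVP//B3LYP-D3(BJ)/def2-SVP in the gas phase, in free energy (low modes after Grimme, 1 M), above the reactant at its lowest located minimum.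

The choice of method is the next question. Keeping the structures of the saddle point and of the minima on both sides as B3LYP-D3(BJ)/def2-SVP gave them, the barrier in electronic energy above the reactant at its lowest located minimum in the gas phase is 31.2 kcal/mol at B3LYP-D3(BJ)/def2-SVP, 29.3 kcal/mol at B3LYP-D3(BJ)/def2-TZVP, 32.0 kcal/mol at M06-2X/6-311+G(d,p), 28.3 kcal/mol at M06-2X/def2-TZVP and 27.7 kcal/mol at ωB97M-V/def2-TZVP. Set against the level that made the geometries, going from B3LYP-D3(BJ)/def2-SVP to M06-2X/def2-TZVP//B3LYP-D3(BJ)/def2-SVP, in electronic energy in the gas phase, lowers the barrier, counted from the reactant at its lowest located minimum, by 2.9 kcal/mol.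

A continuum solvent comes last. Going from the gas phase to the SMD (solvation model based on density) continuum model of acetonitrile at B3LYP-D3(BJ)/def2-SVP, in electronic energy, moves the barrier, counted from the reactant at its lowest located minimum, by 0.8 kcal/mol: the two values count as about the same. The second solvent comes next: going from the gas phase to the SMD (solvation model based on density) continuum model of toluene at B3LYP-D3(BJ)/def2-SVP, in electronic energy, moves the barrier, counted from the reactant at its lowest located minimum, by 0.7 kcal/mol: the two values count as about the same.

The step ends at `C=C(O[SiH3])c1ccncc1`. The path has a reaction energy of -8.4 kcal/mol at ωB97M-V/def2-TZVP//B3LYP-D3(BJ)/def2-SVP in the gas phase, in electronic energy, between the minima at the two ends of the path. The two end structures give a reaction energy of -8.0 kcal/mol at ωB97M-V/def2-TZVP//B3LYP-D3(BJ)/def2-SVP in the gas phase, in electronic energy, between the reactant and the product, each at its lowest located minimum. The blind forecast of -14.0 kcal/mol for the reaction energy in electronic energy between the reactant and the product, each at its lowest located minimum at ωB97M-V/def2-TZVP//B3LYP-D3(BJ)/def2-SVP in the gas phase turned out 6.0 kcal/mol too low.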